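The forecaster's first thought went to the pentafluorophenyl ring: it reasoned that the ring would pull electrons out of the carbonyl group and thereby out of the peroxide unit.

The step is drawn as `C[C:1](C)=[CH:9]F.Fc1c(F)c(F)c([C:7](=[O:3])[O:8][OH:10])c(F)c1F>>C[C:1]1(C)[C@@H:9](F)[O:10]1.Fc1c(F)c(F)c([C:7]([OH:3])=[O:8])c(F)c1F`. As drawn, from left to right, this step is an epoxidation of an alkene by a peracid (the Prilezhaev reaction). Partner A is `C[C:1](C)=[CH:9]F`, which bears C1 and C9, and partner B is `[O:3]=[C:7]([O:8][OH:10])c1c(F)c(F)c(F)c(F)c1F`, which bears O3, H10, C7, O8 and O10. In the drawing, C1 carries two methyl groups and C9 carries a fluorine. C1-O10, C9-O10 and H10-O3 form, while O10-H10 and O10-O8 break.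

What barrier should this step have? The forecaster expected the ring to make O10 a better electrophile and to weaken the oxygen-oxygen bond. The two methyl groups should make C1 electron rich. The fluorine on C9 should partly offset that effect. The forecaster judged that the ring should lower the barrier relative to a plain alkyl peracid, and that the alkene should still react with ease.

Where should the hydrogen be at the saddle point? The forecaster expected H10 to stay largely on O10. The O10-H10 bond should be only slightly stretched from its equilibrium value, and the forming H10-O3 bond should still be a weak contact. That contact would be shortened from the one already present inside the peracid.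

And the saddle point as a whole? The forecaster pictured the oxygen-oxygen bond as substantially stretched. It expected the carbon-oxygen bonds to be partly formed. It concluded that the saddle point would sit in the middle of the path.

What does the calculation make of the energy? Energies are given in electronic energy at ωB97M-V/def2-TZVP//B3LYP-D3(BJ)/def2-SVP in the gas phase and a barrier is counted from the separated molecules, unless something else is named. The whole step comes with a reaction energy of -58.8 kcal/mol between the separate, relaxed molecules of the two sides, in electronic energy at ωB97M-V/def2-TZVP//B3LYP-D3(BJ)/def2-SVP in the gas phase. Turning to the climb, with the saddle point and the minima on both sides kept as optimised at B3LYP-D3(BJ)/def2-SVP, the barrier in electronic energy above the separated molecules in the gas phase comes to 7.3 kcal/mol at B3LYP-D3(BJ)/def2-SVP, 19.2 kcal/mol at M06-2X/6-311+G(d,p), 20.1 kcal/mol at M06-2X/6-31G(d), 17.6 kcal/mol at ωB97X-D/def2-TZVP and 17.7 kcal/mol at ωB97M-V/def2-TZVP. The blind forecast of 12.5 kcal/mol for the barrier in electronic energy above the separated molecules at ωB97M-V/def2-TZVP//B3LYP-D3(BJ)/def2-SVP in the gas phase was 5.2 kcal/mol too low.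

How many stages does the path have? The path has a single stage.

Now the hydrogen. On the side of O3, the optimised structure has H10-O3 measuring 1.70 Å at the transition state. The forecast of 1.70 Å for H10-O3 was exactly right, which counts as a hit. On the side of O10, the computed path has O10-H10 measuring 0.99 Å at the reactant end of the path and O10-H10 measuring 1.00 Å at the transition state. The forecast of 1.01 Å for O10-H10 was 0.01 Å too long, which counts as a hit.

Now the oxygen that moves. The peroxide link has O10-O8 measuring 1.42 Å at the reactant end of the path and O10-O8 measuring 1.80 Å at the transition state. Toward the two alkene carbons, the saddle point shows C1-O10 measuring 2.15 Å and C9-O10 measuring 2.12 Å.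

The charges are IAO charges and the bond orders are of Wiberg's kind, in the IAO basis, at B3LYP-D3(BJ)/def2-SVP. Between the two molecules, partner A has given up 0.35 e of charge at the transition state, and partner B has taken up 0.35 e of charge at the transition state. At the alkene carbons, C1-O10 stands at 27% of its change in bond order at the transition state, and C9-O10 stands at 26% of its change in bond order. In the peroxide link, O10-O8 stands at 44% of its change in bond order. For the hydrogen, H10-O3 stands at 11% of its change in bond order, and O10-H10 stands at 5% of its change in bond order. The several forming and breaking bonds have made 23% of their change in bond order on average. The blind forecast that the transition state would be central does not hold: this is an early transition state.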